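`FC(F)(F)[C:9]1=[C:7](c2ncco2)[C@@H:6]2CC[C@H:3]1[C:8]2=[O:1]`

The alkene of the reactant joins C7 and C9: C9 carries the trifluoromethyl group and C7 carries the oxazole ring. C9 is bonded to the bridgehead C3, and C7 to the bridgehead C6. The carbonyl carbon C8, with its oxygen O1, spans C3 and C6 as a one-atom bridge, and two methylene carbons link the same bridgeheads on the other side. The reaction is `FC(F)(F)[C:9]1=[C:7](c2ncco2)[C@@H:6]2CC[C@H:3]1[C:8]2=[O:1]>>[O+:1]#[C-:8].FC(F)(F)[C:9]1=[CH:3]CC[CH:6]=[C:7]1c1ncco1`. The step drawn here, read from left to right, is a cheletropic loss of carbon monoxide from a cyclic ketone to a diene. C6-C8 and C3-C8 break. C6-C7 and C9-C3 each rise to a double bond, C7-C9 drops to a single bond, and C8-O1 gains triple-bond character. The ring of the diene has six members.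

From the structures alone, the forecaster pictured the carbonyl carbon as pinched into a small angle. The forecaster expected relief of that pinching, the formation of a stable diatomic and the gain of diene conjugation to push the reaction downhill. The forecaster reasoned that the oxazole ring should extend the conjugation of the product and stabilise it somewhat. The trifluoromethyl group should ease the electron reorganization at the saddle point only slightly. The forecaster argued that the saddle point should already enjoy overlap between the breaking bonds and the alkene, which should keep the barrier moderate. The forecaster concluded that the electronic surface should show a clearly exothermic reaction.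

The first question is how high the saddle point stands. The level is ωB97M-V/def2-TZVP//B3LYP-D3(BJ)/def2-SVP in the gas phase and the energies are given in electronic energy, unless something else is named; a barrier is counted from the reactant at its lowest located minimum. The calculation gives a barrier in electronic energy above the reactant at its lowest located minimum at ωB97M-V/def2-TZVP//B3LYP-D3(BJ)/def2-SVP in the gas phase that comes to 37.8 kcal/mol. On the height of the climb, the blind forecast of 26.0 kcal/mol for the barrier in electronic energy above the reactant at its lowest located minimum at ωB97M-V/def2-TZVP//B3LYP-D3(BJ)/def2-SVP in the gas phase was 11.8 kcal/mol too low.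

The same structures can be taken to other levels. Keeping the structures of the saddle point and of the minima on both sides as B3LYP-D3(BJ)/def2-SVP gave them, the barrier in electronic energy above the reactant at its lowest located minimum in the gas phase is 35.0 kcal/mol at B3LYP-D3(BJ)/def2-SVP, 34.7 kcal/mol at B3LYP/6-31G(d), 35.0 kcal/mol at M06-2X/def2-TZVP, 40.6 kcal/mol at ωB97X-D/def2-TZVP and 37.8 kcal/mol at ωB97M-V/def2-TZVP. Each shift is counted from the level that supplied the geometries. Taking one level at a time, in electronic energy in the gas phase, the change from B3LYP-D3(BJ)/def2-SVP to B3LYP/6-31G(d)//B3LYP-D3(BJ)/def2-SVP moves the barrier, counted from the reactant at its lowest located minimum, by 0.3 kcal/mol, which counts as about the same. Next, in electronic energy in the gas phase, the change from B3LYP-D3(BJ)/def2-SVP to M06-2X/def2-TZVP//B3LYP-D3(BJ)/def2-SVP moves the barrier, counted from the reactant at its lowest located minimum, by 0.1 kcal/mol, which counts as about the same. The third comparison is this one: in electronic energy in the gas phase, the change from B3LYP-D3(BJ)/def2-SVP to ωB97X-D/def2-TZVP//B3LYP-D3(BJ)/def2-SVP raises the barrier, counted from the reactant at its lowest located minimum, by 5.6 kcal/mol.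

What remains is where the step leads. The path ends with a 5.6 kcal/mol reaction energy in electronic energy between the minima at the two ends of the path at ωB97M-V/def2-TZVP//B3LYP-D3(BJ)/def2-SVP in the gas phase. The geometry's own level yields an 8.5 kcal/mol reaction energy in electronic energy between the minima at the two ends of the path at B3LYP-D3(BJ)/def2-SVP in the gas phase. The products stand at an 8.2 kcal/mol reaction energy in electronic energy between the separate, relaxed molecules of the two sides at ωB97M-V/def2-TZVP//B3LYP-D3(BJ)/def2-SVP in the gas phase. The blind forecast of -20.0 kcal/mol for the reaction energy in electronic energy between the separate, relaxed molecules of the two sides at ωB97M-V/def2-TZVP//B3LYP-D3(BJ)/def2-SVP in the gas phase was 28.2 kcal/mol too low.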